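`C1[C@@H]2C[C@:3]2([OH:5])[CH2:2]1`

A hydroxyl group sits on C3, and the methylene carbon C2 is bonded directly to C3, in the reaction `C1[C@@H]2C[C@:3]2([OH:5])[CH2:2]1>>C([C@@H]1C[C:3]1=[O:5])[CH3:2]`. Steps of two public data sets, computed anew, with the same pattern of forming, breaking and order-changing bonds between the same elements make up its class.

What is the reactant? The molecule `[OH:5][C@@:3]12[CH2:2]C[C@@H]1C2` is a neutral, saturated bicycle of five carbons with one oxygen. Its carbons form a three-membered ring and a four-membered ring, and the two rings share one carbon-carbon bond. C3 stands at one end of that shared bond and a methine carbon stands at the other.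

What surrounds the named atoms? Besides O5 and C2, C3 is bonded to the methine carbon and to the methylene carbon of the three-membered ring, and it carries no hydrogen. C2 bears two hydrogens, and its remaining neighbour is a second methylene carbon, which joins it to the methine carbon. O5 bears H5 and is bonded to C3. The C3-C2 bond belongs to the four-membered ring alone.

Which bonds change? Four do. H5 passes from O5 to C2: the O5-H5 bond breaks and C2-H5 forms. The C3-C2 bond breaks, and O5-C3 rises to a double bond. The three unlabelled carbons keep every bond they have.

How are these atoms arranged at the saddle point? There C2, C3, O5 and H5 form a ring of four atoms.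

What is new in the product `[CH3:2]C[C@@H]1C[C:3]1=[O:5]`? The four-membered ring is gone, and the three-membered ring remains as a cyclopropanone, with C3 now a carbonyl carbon. The methine carbon bears a new ethyl group, and C2 is the methyl end of that group, with the former H5 as its third hydrogen.

Counted from the minimum at the reactant end of the path: electronic energies, gas phase, geometries from B3LYP-D3(BJ)/def2-SVP throughout. The barrier of this step: 79.8 kcal/mol at B3LYP/def2-SVP; 79.5 kcal/mol at B3LYP-D3(BJ)/def2-SVP; the move, -0.3 kcal/mol. Among the 194 steps of its class computed alike the median move is 0.0 kcal/mol; between -0.4 kcal/mol and +0.4 kcal/mol lie eight of ten: this step lies inside that span. Between B3LYP/def2-SVP and B3LYP-D3(BJ)/def2-SVP the class's median move is small, 0.0 kcal/mol: on a next step of this class computed alike it is the allowance that counts: 0.4 kcal/mol around the barrier at B3LYP/def2-SVP with the median added, as in eight of ten or more of these steps. This step's own sum, 79.8 kcal/mol, misses its barrier at B3LYP-D3(BJ)/def2-SVP by 0.3 kcal/mol: within the allowance; with nothing added the two barriers lie 0.3 kcal/mol apart; this step is one of the 194 steps counted.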